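In `CC1(N)/[C:2](=[N:3]/[H])[CH2:6]1` C2 and C6 are neighbours in a small ring made of carbon atoms alone. C2 carries an exocyclic imine nitrogen, N3, which bears H3. C6 is a ring methylene joined to C2, and the remaining ring carbon holds a methyl group and an amino group. The partner, `[NH:8]=[CH2:1]`, is an imine with a methylene end, C1, and an N-H end, N8.

What has to happen to reach `CC(N)([C:2]#[N:3])[CH2:6][CH2:1][NH2:8]`? The product is an open chain, so the small ring is gone. C6-C2 breaks, and C6-C1 forms, which links the former ring methylene to the methylene end of the partner. H3 changes its place in the same step: N3-H3 breaks and N8-H3 forms. C1-N8 drops to a single bond, so N8 ends as a primary amino group. N3, freed of its hydrogen, ends as the nitrogen of a cyano group whose carbon is C2.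

What shape does the saddle point take? The reacting atoms C1, C6, C2, N3, H3 and N8 form a ring of six atoms there. The geometries were found at B3LYP-D3(BJ)/def2-SVP in the gas phase.

How high is the climb, and how does the number move when other levels are applied as single points? A convention has to stand ahead of any answer: energies are given in electronic energy at B3LYP-D3(BJ)/def2-SVP in the gas phase, unless something else is named, and a barrier is counted from the separated molecules. At the geometry's own level, the calculation gives a barrier of 20.2 kcal/mol in electronic energy above the separated molecules at B3LYP-D3(BJ)/def2-SVP in the gas phase.

What do the other levels give? The same functional taken alone yields a barrier of 24.9 kcal/mol in electronic energy above the separated molecules at B3LYP/def2-SVP//B3LYP-D3(BJ)/def2-SVP in the gas phase. The next functional gives a barrier of 26.4 kcal/mol in electronic energy above the separated molecules at M06-2X/def2-TZVP//B3LYP-D3(BJ)/def2-SVP in the gas phase. The third one gives a barrier of 27.6 kcal/mol in electronic energy above the separated molecules at ωB97M-V/def2-TZVP//B3LYP-D3(BJ)/def2-SVP in the gas phase.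

Which way, and by what amount, does each of these stand against the geometry's own level? According to the calculation, going from B3LYP-D3(BJ)/def2-SVP to B3LYP/def2-SVP//B3LYP-D3(BJ)/def2-SVP, in electronic energy in the gas phase, raises the barrier, counted from the separated molecules, by 4.7 kcal/mol. For the second of the three, going from B3LYP-D3(BJ)/def2-SVP to M06-2X/def2-TZVP//B3LYP-D3(BJ)/def2-SVP, in electronic energy in the gas phase, raises the barrier, counted from the separated molecules, by 6.2 kcal/mol. For the third, going from B3LYP-D3(BJ)/def2-SVP to ωB97M-V/def2-TZVP//B3LYP-D3(BJ)/def2-SVP, in electronic energy in the gas phase, raises the barrier, counted from the separated molecules, by 7.4 kcal/mol.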